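Look with me at the groups that sit on the reacting atoms of these two molecules: `CC(=O)[N-:1][N+:7](C)=[CH2:6].Fc1ccc([C:4]#[CH:3])cc1>>CC(=O)[N:1]1[N:7](C)[CH2:6][C:4](c2ccc(F)cc2)=[CH:3]1`. As drawn, from left to right, this step is a 1,3-dipolar cycloaddition of an azomethine imine to an alkyne.

What does the azomethine imine carry? At one end you have N1, which bears an acetyl group and a formal negative charge. Next to it stands N7, with a methyl group and a formal positive charge. N7 is double-bonded to C6, a methylene end with two hydrogens on it. And the alkyne? It is a terminal one: C3 bears a single hydrogen, and C4 bears a para-fluorophenyl group.

Which bonds change? Count the ends on offer. The azomethine imine brings C6 and N1, and the alkyne brings C4 and C3. C6-C4 forms, joining the methylene carbon to the aryl-bearing carbon. N1-C3 forms, joining the acetyl-bearing nitrogen to the alkyne carbon with the hydrogen. Two bonds form in this one step. C6-N7 drops to a single bond. C4-C3, a triple bond in the alkyne, is a double bond in the product.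

What is new in the product? You now have a five-membered ring, closed through N1, N7, C6, C4 and C3. N1 and N7 are neutral in it, and C6 is a ring methylene between N7 and C4.

In this class two molecules meet at the saddle point; level, geometries and harmonic frequencies: B3LYP-D3(BJ)/def2-SVP; ideal gases, 298.15 K, 1 atm each; barriers count from the separated molecules. A free energy of activation holds more than the electronic barrier: the changes in zero-point energy and thermal enthalpy, and the entropy change times minus the temperature. In free energy the barrier of this step reads 21.0 kcal/mol, in electronic energy 8.5 kcal/mol: they differ by the correction, +12.5 kcal/mol. The entropy term alone comes to +11.9 kcal/mol: at the saddle point two molecules move as one unit, and free motion has turned into vibration. 65 steps of the class are counted: their median correction is +13.2 kcal/mol, and four of five run from +11.8 kcal/mol to +15.0 kcal/mol; this step's correction lies inside that range. With only the electronic barrier of a further step in hand: add 13.2 kcal/mol, keep 1.8 kcal/mol as margin; at least four of five counted steps lay inside. Applied here the rule yields 21.7 kcal/mol, the calculation 21.0 kcal/mol; that leaves 0.7 kcal/mol, which is inside the margin.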